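What does the step `CO[C:6]1=[CH:3][C@:2](C)([C:7](C)=O)[CH:8]=[CH:9]1>>CO[C:6]1=[CH:9][CH:8]=[C:2](C)[C@H:3]1[C:7](C)=O` cost, and how does its transition state look?

The forecaster thought of the migrating group: an acyl group should suit such a shift, because its carbonyl pi system could accept electron density from the breaking bond. The forecaster pictured a bridged transition state in which C7 would be bound to C2 and C3 at once. It reasoned that the ring carbons losing and gaining the group would belong to a doubly allylic fragment stabilised by the methoxy group. It expected some diradical or zwitterion-like character in that bridge, and it thought the methyl group on C2 should stabilise the bridge as well. The forecaster judged the shift costly all the same, because a sigma bond would have to give way before the new one was well formed. The forecaster concluded that the stabilisation would only soften that cost. On the lengths, the forecaster expected C7-C2 and C7-C3 both to be stretched at the saddle point. It expected C7-C3 to be slightly the longer of the two, since the product should lie lower and pull the saddle somewhat toward the reactant side. The forecaster concluded that the two distances would be close enough to count the transition state as central.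

The step drawn here, read from left to right, is a [1,5]-sigmatropic shift of an acyl group around a cyclopentadiene ring.

The drawn reactant has a five-membered ring of carbon atoms: C2, C3, C6, C9 and C8. C2 is the quaternary ring carbon and bears a methyl group and the acetyl group, whose carbonyl carbon is C7. C6 bears the methoxy group, and the ring double bonds are C3-C6 and C9-C8. In the drawn product C7 sits on C3, which also bears a hydrogen, and C2 keeps its methyl group. C7-C3 forms and C7-C2 breaks in the same step. C2-C8 rises to a double bond, and C6-C9 rises to a double bond. C3-C6 drops to a single bond, and C9-C8 drops to a single bond.

The calculation locates a saddle point for this motion with a single imaginary frequency of 530i cm-1. Of the stretching of the two forming and breaking bonds in the imaginary mode, C7-C3 makes up 50%, and of the stretching of the two forming and breaking bonds in the imaginary mode, C7-C2 makes up 50%.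

The forming bond ends the path with C7-C3 at 1.54 Å at the product end of the path. The optimised structure has C7-C3 at 1.84 Å at the transition state. The forecast of 2.15 Å for C7-C3 came out 0.31 Å too long.

The breaking bond opens the path with C7-C2 at 1.56 Å at the reactant end of the path. The optimised saddle geometry has C7-C2 at 1.87 Å at the transition state. The forecast of 2.05 Å for C7-C2 came out 0.18 Å too long. Side by side, C7-C3 at the transition state, 1.84 Å, and C7-C2, 1.87 Å, are about the same.

The measure of progress along these bonds comes next: the bond orders are of Wiberg's kind, in the IAO basis and the charges are IAO charges, at B3LYP-D3(BJ)/def2-SVP. The two reacting bonds stand at a bond order of 0.48 for C7-C3 at the transition state and a bond order of 0.46 for C7-C2. Around the ring, the saddle geometry has a bond order of 1.29 for C2-C8 and a bond order of 1.34 for C6-C9. The same geometry has a bond order of 1.26 for C3-C6 and a bond order of 1.46 for C9-C8. C7-C3 stands at 50% of its change in bond order, and C7-C2 stands at 50% of its change in bond order. At the transition state, C7-C3 and C7-C2 are about equally far along, and the balance between the two bonds comes to a synchronicity of 1.00 at the transition state. Along the path C7-C3 and C7-C2 change together, and along the path the bonds change in one stage. The blind forecast that the transition state would be central holds: the saddle point is central.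

The height of the step comes next, and with it the convention of the energies: the level is PBE0-D3(BJ)/def2-TZVP//B3LYP-D3(BJ)/def2-SVP in the gas phase and the energies are given in free energy (low modes after Grimme, 1 M), unless something else is named; a barrier is counted from the reactant at its lowest located minimum. Does the surrounding medium matter for that height? Going from the gas phase to the SMD (solvation model based on density) continuum model of acetonitrile at B3LYP-D3(BJ)/def2-SVP, in electronic energy, moves the barrier, counted from the reactant at its lowest located minimum, by 0.1 kcal/mol, which counts as about the same. Going from the gas phase to the SMD (solvation model based on density) continuum model of toluene at B3LYP-D3(BJ)/def2-SVP, in electronic energy, moves the barrier, counted from the reactant at its lowest located minimum, by 0.0 kcal/mol, which counts as about the same.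

Now the height itself. Keeping the structures of the saddle point and of the minima on both sides as B3LYP-D3(BJ)/def2-SVP gave them, the barrier in free energy (low modes after Grimme, 1 M) above the reactant at its lowest located minimum in the gas phase is 20.7 kcal/mol at B3LYP-D3(BJ)/def2-SVP, 20.3 kcal/mol at B3LYP/6-31G(d), 21.6 kcal/mol at B3LYP-D3(BJ)/def2-TZVP, 23.2 kcal/mol at ωB97X-D/def2-TZVP and 19.2 kcal/mol at PBE0-D3(BJ)/def2-TZVP. The blind forecast of 33.0 kcal/mol for the barrier in free energy (low modes after Grimme, 1 M) above the reactant at its lowest located minimum at PBE0-D3(BJ)/def2-TZVP//B3LYP-D3(BJ)/def2-SVP in the gas phase came out 13.8 kcal/mol too high.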